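`F[C:6](=[CH2:2])[CH:3]=[O:9].C1C[CH:8]=[CH:1]1>>F[C:6]1=[CH:3][O:9][C@@H:8]2CC[C@@H:1]2[CH2:2]1`

`Cl[C:6](=[CH2:2])[CH:3]=[O:9].C1C[CH:8]=[CH:1]1>>Cl[C:6]1=[CH:3][O:9][C@@H:8]2CC[C@@H:1]2[CH2:2]1`

As drawn, from left to right, either reaction is a hetero-Diels-Alder reaction of a heterodiene with an alkene.

The single change between the two structures is the halogen on C6: a fluorine atom in the fluoro member, a chlorine atom in the chloro member. Each heterodiene is an unsaturated aldehyde whose four-atom chain runs from the methylene end C2 through C6 and the aldehyde carbon C3 to the oxygen O9. The alkene in both members is cyclobutene, with its double bond between C1 and C8. Two bonds form in both members: C2-C1 and O9-C8. As drawn, C2-C6 drops to a single bond, C3-O9 drops to a single bond, and C1-C8 drops to a single bond, while C6-C3 rises to a double bond. The halogen's carbon, C6, is an inner atom of the heterodiene: it takes neither new bond and stands next to C2, where a new bond forms. Each product is bicyclic, a ring of six atoms holding O9 and sharing C1 and C8 with the four-membered ring, and it carries its halogen on C6.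

Either member's barrier starts from the separated molecules; which barrier is the lower is said only for gaps over 1.0 kcal/mol; no structure is optimised anew in the solvent model: the geometries are the gas-phase ones; the barriers are told in electronic energy, all of them at B3LYP-D3(BJ)/def2-SVP.

In the gas phase, the fluoro member has a barrier of 14.5 kcal/mol and the chloro member one of 11.9 kcal/mol; the chloro member's is the lower by 2.6 kcal/mol.

In a conductor-like polarizable continuum model of acetonitrile one finds a barrier of 14.3 kcal/mol for the fluoro member and of 11.7 kcal/mol for the chloro member; the gap is 2.6 kcal/mol, and the lower barrier is the chloro member's.

The change from the gas phase to the conductor-like model of acetonitrile moves the fluoro member's barrier by -0.2 kcal/mol and the chloro member's by -0.2 kcal/mol; the gap, the chloro member's barrier less the fluoro member's, stays at -2.6 kcal/mol: no move, to the tenth.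

For the 110 pairs counted in this class, which 138 reactions make up, the same change of medium moves a barrier by 1.0 kcal/mol in the median and a pair's gap by 0.5 kcal/mol, sizes without sign; eight of ten gaps move by 1.3 kcal/mol or less; the order that is called in the gas phase, in 65 pairs, stands in the conductor-like model of acetonitrile in 63, is turned round in none and is too close to call in 2; this pair is one of those counted.

For a further pair of this class, take the gap in the gas phase as the estimate of the gap in the conductor-like model of acetonitrile, usually to within 1.3 kcal/mol; against a gap's 0.5 kcal/mol, a barrier's own median move is 1.0 kcal/mol: twice as much or more; none of these numbers says how accurate the continuum model is.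

For this pair the gap's move is 0.0 kcal/mol: within the 1.3 kcal/mol of eight in ten; and the order stands: the lower barrier is the chloro member's in the gas phase and in the conductor-like model of acetonitrile.

How often such an estimate holds was counted on some computed cases of the class; for further cases it may hold less often.

On the same geometries the more reliable ωB97M-V/def2-TZVP gives gas-phase barriers of 21.6 kcal/mol for the fluoro member and 18.8 kcal/mol for the chloro member.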